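How high is the barrier of the step `C[C:1]1([CH3:4])N[CH:6]1[C:5](O)=[CH2:7]>>C[C:1](N/[CH:6]=[C:5](\O)[CH3:7])=[CH2:4]`, taken level by level?

The reactant holds a three-membered ring of C1, the nitrogen and C6. C1 carries two methyl groups, and C4 is the carbon of one of them. C6 carries one hydrogen and a side chain: C5, which bears a hydroxyl group and is doubly bonded to the methylene end C7. The drawn product tells what has to change. C7-H4 forms and C4-H4 breaks, so a hydrogen passes from the methyl carbon C4 to the methylene end C7. C1-C6 breaks, so the ring opens at its carbon-carbon bond, and the nitrogen stays bonded to both C1 and C6. C1-C4 rises to a double bond, C5-C6 rises to a double bond, and C7-C5 drops to a single bond. At the saddle point the reacting atoms form a ring of six atoms: C4, C1, C6, C5, C7 and the migrating hydrogen.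

The saddle point and the minima on both sides were optimised at B3LYP-D3(BJ)/def2-SVP in the gas phase. The levels M06-2X/def2-TZVP and ωB97M-V/def2-TZVP are single points on those structures. What barrier does each level give, what reaction energy goes with it, and what shift separates each single point from the geometry's own level?

Energies are given in electronic energy at B3LYP-D3(BJ)/def2-SVP in the gas phase, unless something else is named, and a barrier is counted from the minimum at the reactant end of the path. On the geometry's own level, the step faces a barrier of 53.8 kcal/mol in electronic energy above the minimum at the reactant end of the path at B3LYP-D3(BJ)/def2-SVP in the gas phase. Its two end points are linked by a -12.2 kcal/mol reaction energy in electronic energy between the minima at the two ends of the path at B3LYP-D3(BJ)/def2-SVP in the gas phase.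

Now the single points. The calculation next arrives at a barrier of 58.0 kcal/mol in electronic energy above the minimum at the reactant end of the path at M06-2X/def2-TZVP//B3LYP-D3(BJ)/def2-SVP in the gas phase. Going from B3LYP-D3(BJ)/def2-SVP to M06-2X/def2-TZVP//B3LYP-D3(BJ)/def2-SVP, in electronic energy in the gas phase, raises the barrier, counted from the minimum at the reactant end of the path, by 4.2 kcal/mol. The same single points on the two minima yield a -7.8 kcal/mol reaction energy in electronic energy between the minima at the two ends of the path at M06-2X/def2-TZVP//B3LYP-D3(BJ)/def2-SVP in the gas phase.

What remains is the last of the three levels. Here the saddle point lies at a barrier of 58.1 kcal/mol in electronic energy above the minimum at the reactant end of the path at ωB97M-V/def2-TZVP//B3LYP-D3(BJ)/def2-SVP in the gas phase. Going from B3LYP-D3(BJ)/def2-SVP to ωB97M-V/def2-TZVP//B3LYP-D3(BJ)/def2-SVP, in electronic energy in the gas phase, raises the barrier, counted from the minimum at the reactant end of the path, by 4.3 kcal/mol. The two minima are then separated by a -7.7 kcal/mol reaction energy in electronic energy between the minima at the two ends of the path at ωB97M-V/def2-TZVP//B3LYP-D3(BJ)/def2-SVP in the gas phase.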